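`[Cu:3]<-1([B:2]2OC(C)(C(C)(O2)C)C)(<-[CH2:5]=[CH:4]1Cn1c(n(c(=O)c2nc[nH]c12)C)=O)<-[C:1]1N(c2c(cc(C)cc2C)C)C=CN1c1c(C)cc(C)cc1C`

Next to Cu3 sit a pinacol boryl group, held through B2, the alkene C4-C5, held side-on, and C1 of a neutral ligand. The alkene belongs to an allyl chain: C5 is its terminal methylene, and C4 carries a methylene that ends on a ring nitrogen of a methylated xanthine. Here is the step, colleague, for the two of us to read together: `[Cu:3]<-1([B:2]2OC(C)(C(C)(O2)C)C)(<-[CH2:5]=[CH:4]1Cn1c(n(c(=O)c2nc[nH]c12)C)=O)<-[C:1]1N(c2c(cc(C)cc2C)C)C=CN1c1c(C)cc(C)cc1C>>[Cu:3](<-[C:1]1N(c2c(cc(cc2C)C)C)C=CN1c1c(cc(cc1C)C)C)[C@@H:4](Cn1c(n(C)c(=O)c2c1[nH]cn2)=O)[CH2:5][B:2]1OC(C(C)(O1)C)(C)C`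

What happens here is the shift of a boryl group from copper to the end carbon of a bound alkene. In the drawing C5-B2 forms while Cu3-B2 and Cu3-C5 break. The ligands of Cu3 at the start include a dimesityl imidazolylidene carbene. In the product drawing, Cu3 holds C1 and C4, C4 carries C5 and the methylene leading to the xanthine, and the pinacol ring hangs from C5. That ring and the xanthine stay whole from start to finish, and C4 has a defined configuration at the end.

Both geometries and energies rest on the neural network potential OrbMol v2; OrbMol v2 aims to copy ωB97M-V/def2-TZVPD, and a small network trained at this level on like steps corrected energies and geometries alike.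

The drawing leaves a few things open. Can the boryl group land on C4 instead? The drawing set the direction of addition, the calculation did not choose it, and the direction that puts Cu3 on C5 is not told here. Can the xanthine, with its carbonyls and ring nitrogens, react ahead of the alkene? No other reactive group of the molecule was examined. Does the spin state change along the way? All three points were treated with paired spins, as a singlet.

How far has boron left the metal by the top of the climb? Cu3-B2 is 2.03 Å in the reactant form and 2.05 Å in the transition state. What happens to the terminal carbon? Cu3-C5 runs from 2.01 Å through 1.96 Å at the saddle point to 2.88 Å. And the new bond? In the product form C5-B2 stands at 1.56 Å. No length is given for C5-B2 at the transition state, where the method is less sure. How does the other alkene carbon sit on the metal? Cu3-C4 is 2.13 Å in the reactant form, 2.05 Å in the transition structure and 1.96 Å in the product form. What becomes of the alkene itself? In the reactant form C4-C5 is 1.39 Å, at the saddle point 1.47 Å, in the product form 1.55 Å. And the carbene, during all this? In the reactant form Cu3-C1 is 1.96 Å, at the saddle point 1.91 Å, in the product form 1.92 Å.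

What does the step cost? The measure is gas-phase electronic energy, from the starting form. The step takes a climb of 4.4 kcal/mol to the saddle point. A single initial conformer stands behind the barrier. Counted from the start, the final form is 33.8 kcal/mol lower. The product form faces a return barrier of 38.2 kcal/mol.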